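`C[C:7](=O)[C@@:6]1(C2CCCC2)[CH:1]=[CH:8][CH:2]=[CH:9]1`

A: The reactant carries an acetyl group, bound through its carbonyl carbon C7, and a cyclopentyl group on one ring carbon, C6, and the ring neighbours of C6 are C1 and C9: `C[C:7](=O)[C@@:6]1(C2CCCC2)[CH:1]=[CH:8][CH:2]=[CH:9]1>>C[C:7](=O)[C@@H:1]1[C:6](C2CCCC2)=[CH:9][CH:2]=[CH:8]1`.

B: Which bonds change in the drawing?

A: C7-C1 forms and C7-C6 breaks. C1-C8 drops to a single bond and C6-C9 rises to a double bond. C2-C9 drops to a single bond and C8-C2 rises to a double bond.

B: As drawn, from left to right, this step is a [1,5]-sigmatropic shift of an acyl group around a cyclopentadiene ring.

B: Then give me the expectations from the structures.

A: The forecaster reasoned that C7 would stay bound to the ring throughout. It concluded that no intermediate would be sensible and that the path would run in a single stage. The forecaster thought C7 would be roughly trigonal in the transition state. It expected the pi system of the carbonyl group to overlap with the ring, and it expected that overlap to make the migration easy.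

B: And the shape of the path?

A: The forecaster expected the step to be somewhat exothermic, since C6 would join the diene and the acetyl group would move to C1, which bears hydrogen. It concluded that the transition state would be central, with C7 roughly equidistant from C6 and C1. The forecaster reasoned that C7-C6 would begin stretching before C7-C1 was substantially established, since C6 would have to loosen for C7 to lean over.

B: Now the calculation.

A: Unless something else is named, an energy here is an electronic energy at B3LYP-D3(BJ)/def2-SVP in the gas phase, and a barrier is counted from the minimum at the reactant end of the path. By bond order is meant the Wiberg bond order in the IAO basis.

B: What do C7-C1 and C7-C6 show on the climb?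

A: At 26% of the stretch of the path in which the bonds change the electronic energy at B3LYP-D3(BJ)/def2-SVP in the gas phase is 10.7 kcal/mol above the minimum at the reactant end of the path, with C7-C1 at 2.16 Å (bond order 0.12), C7-C6 at 1.65 Å (0.79).

B: Where does the transition state lie?

A: The transition state lies at 50% of the stretch of the path in which the bonds change. The blind forecast that the transition state would be central holds: judged by how far the bond changes have come, the transition state is central. The climb comes out as a barrier of 19.8 kcal/mol in electronic energy above the minimum at the reactant end of the path at B3LYP-D3(BJ)/def2-SVP in the gas phase, beside a barrier of 22.5 kcal/mol in electronic energy above the minimum at the reactant end of the path at ωB97M-V/def2-TZVP//B3LYP-D3(BJ)/def2-SVP in the gas phase. On the height, the blind forecast of 22.0 kcal/mol for the barrier in electronic energy above the minimum at the reactant end of the path at B3LYP-D3(BJ)/def2-SVP in the gas phase lies 2.2 kcal/mol over the calculated value.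

B: How do C7-C6 and C7-C1 compare along the stretch?

A: C7-C6 reaches half of its change at 48% of the stretch of the path in which the bonds change, and C7-C1 reaches half of its change at 53% of that stretch. As for the sequence, the blind forecast that C7-C6 would change before C7-C1 along the path stays open: the calculation does not settle it. The forecast that the path would run in one stage holds: along the path the bonds change in one stage.

B: What do C7-C1 and C7-C6 show toward the close of the stretch?

A: At 98% of the stretch of the path in which the bonds change the electronic energy at B3LYP-D3(BJ)/def2-SVP in the gas phase is 3.3 kcal/mol above the minimum at the reactant end of the path, with C7-C1 at 1.57 Å (bond order 0.88), C7-C6 at 2.28 Å (0.07). At 98% of that stretch the path is not yet at its end: the energy there lies 5.1 kcal/mol above the minimum at the product end of the path. The step has a reaction energy of -1.8 kcal/mol in electronic energy between the minima at the two ends of the path at B3LYP-D3(BJ)/def2-SVP in the gas phase.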